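A: Which bonds change in this step, and between which atoms?

B: Take the groups at the reacting atoms as drawn in `COC[CH:3]=[C:10](C)C.C[C:2](=[O:5])[O:4][OH:9]>>COC[C@H:3]1[C:10](C)(C)[O:9]1.C[C:2]([OH:5])=[O:4]`: on the alkene, C3 carries one hydrogen and a methoxymethyl group, and C10 carries two methyl groups.

As drawn, from left to right, this step is an epoxidation of an alkene by a peracid (the Prilezhaev reaction).

The alkene `COC[CH:3]=[C:10](C)C` is also a methyl ether: its oxygen links a methyl group to the methylene next to C3. Its partner `C[C:2](=[O:5])[O:4][OH:9]` is peracetic acid: C2 bears a methyl group and a double bond to O5, and O4 links C2 to O9, which bears H9.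

On the product side stand the epoxide `COC[C@@H:3]1[O:9][C:10]1(C)C` and acetic acid `C[C:2](=[O:4])[OH:5]`. The epoxide has a three-membered ring of two carbons and one oxygen. New on the product side are C3-O9, C10-O9 and H9-O5. Gone are O9-H9 and O9-O4: H9 passes from O9 to O5, and O9 passes from O4 to the alkene carbons. C3-C10 drops to a single bond. In the acid, C2-O5 drops to a single bond and O4-C2 rises to a double bond. The epoxide is drawn with one defined configuration at C3.

The energies are electronic, in the gas phase; the geometries come from B3LYP-D3(BJ)/def2-SVP and stay the same at both levels; a reaction energy is the difference between the separate, relaxed molecules of the two sides.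

This step's reaction energy reads -51.4 kcal/mol at B3LYP-D3(BJ)/def2-SVP and -48.3 kcal/mol at B3LYP-D3(BJ)/def2-TZVP: the reaction energy shifts by +3.1 kcal/mol.

Among the 503 steps counted for this class, the shift has a median of +2.8 kcal/mol, eight of ten from +2.3 kcal/mol to +3.4 kcal/mol; this step, one of those counted, lies inside that span.

Given a further step of the class, the reaction energy at B3LYP-D3(BJ)/def2-TZVP is estimated as the one at B3LYP-D3(BJ)/def2-SVP plus 2.8 kcal/mol, with a margin of 0.6 kcal/mol (how far the span above reaches from its median); such a margin covers the move from one level to the other and says nothing of the error left at the second.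

On this step: -51.4 kcal/mol plus 2.8 kcal/mol gives -48.6 kcal/mol; the calculation at B3LYP-D3(BJ)/def2-TZVP has -48.3 kcal/mol; 0.3 kcal/mol apart, inside the margin.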